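What happens at the reacting atoms in `[H]/[N:5]=[C:2](\O)C(C)[CH:4]([OH:8])[CH:1]=C>>C=[CH:1][C:2](O)(C(C)[CH:4]=[O:8])[NH2:5]`, and what does the barrier of this step come to? At the saddle point the reacting atoms C2, N5, H8, O8, C4 and C1, in that order, form a ring of six atoms. The bonds that change in this step: a carbon-carbon bond forms, a hydrogen-nitrogen bond forms, a carbon-carbon bond breaks, a hydrogen-oxygen bond breaks, a carbon-oxygen single bond becomes a double bond and a carbon-nitrogen double bond becomes a single bond; the members of its class, steps that start from one molecule, drawn from a public data set and recomputed here, share this pattern. The sorting looks at the changing bonds and at which of them share an atom, at nothing beyond in the molecule; the members hold up to 10 non-hydrogen atoms. The reactant is an open carbon chain. C2 carries N5 by a double bond and a hydroxyl group by a single bond, and N5 carries one hydrogen. The third neighbour of C2 is a carbon bearing a methyl group, and that carbon is joined to C4. C4 carries one hydrogen and a hydroxyl group made of O8 and H8, and it is joined to C1, the inner carbon of a vinyl group. C4-C1 breaks and C2-C1 forms. O8-H8 breaks and N5-H8 forms. C4-O8 rises to a double bond and C2-N5 drops to a single bond. In the product C2 has four neighbours: the vinyl group, a hydroxyl group, the methyl-bearing carbon and N5, now an amino group with two hydrogens. C4 is now an aldehyde carbon, with one hydrogen and O8 as its carbonyl oxygen. B3LYP-D3(BJ)/def2-SVP, gas phase, for energies, geometries and harmonic frequencies alike; in this class one molecule passes through the saddle point, and both barriers count from the minimum at the reactant end of the path. Vibrations keep half a quantum each even at absolute zero: the zero-point energy; its change on the way to the saddle point goes into the barrier. With zero-point energy the barrier of this step reads 56.7 kcal/mol, in electronic energy 59.9 kcal/mol: they differ by the correction, -3.2 kcal/mol. Among 30 steps of this class the correction runs from -4.1 kcal/mol to -2.1 kcal/mol in four cases of five, with -3.0 kcal/mol as its median; the step told here lies inside that range. On a further step of the class take 3.0 kcal/mol off the electronic barrier and keep a margin of 1.1 kcal/mol: that held in at least four of five counted steps. Tried on this step: 59.9 kcal/mol with 3.0 kcal/mol taken off comes to 56.9 kcal/mol; the calculation gives 56.7 kcal/mol: 0.2 kcal/mol off, inside the margin.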